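What comes to mind on a first look at `CC(=O)[CH2:1][C@H:7](c1ccccc1)[O:3][C:4](C)=[O:6]>>CC(=O)/[CH:1]=[CH:7]/c1ccccc1.C[C:4](=[O:3])[OH:6]`? The forecaster pictured a single cyclic transition state in which the ester group would leave C7 while its carbonyl oxygen O6 would take H1 from C1.

The step drawn here, read from left to right, is an ester pyrolysis (syn elimination of an acid from a carboxylic or carbonic ester).

The drawing settles which atoms are involved. C7 bears the phenyl ring and the ester oxygen O3. C1 stands between C7 and the ketone carbonyl and bears H1. C4 is the ester carbon between O3 and O6. H1-C1 and C7-O3 break and H1-O6 forms. C1-C7 rises to a double bond, O3-C4 rises to a double bond, and C4-O6 drops to a single bond.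

What should the two substituents do? The forecaster reasoned that the phenyl ring on C7 would stabilise the developing positive charge there and would let the bond to O3 stretch further. It reasoned that the ketone carbonyl next to C1 would make H1 acidic and would ease its transfer to O6. The forecaster argued that both groups should make the step easier than in a plain alkyl acetate. It guessed a barrier below that of such an acetate. It expected a long C7-O3 at the transition state and a stretched H1-C1. It judged that the pull of the conjugated product and the benzylic cation character would make the transition state central.

What does the path look like? Along the path the bonds change in one stage, and the saddle point has a single imaginary frequency of 1426i cm-1. The reacting atoms form a ring of six atoms, with the ketone carbonyl s-cis to the forming C1-C7 double bond.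

How far does the bond to the leaving oxygen stretch? The calculation starts from C7-O3 at 1.45 Å at the reactant end of the path and arrives at C7-O3 at 1.93 Å at the transition state. The forecast of 2.20 Å for C7-O3 is 0.27 Å longer than the calculated value.

The departing hydrogen is the next question. The computed path holds H1-C1 at 1.10 Å at the reactant end of the path and H1-C1 at 1.35 Å at the transition state. The forecast of 1.32 Å for H1-C1 is 0.03 Å shorter than the calculated value and counts as a hit.

The oxygen that receives this hydrogen shows H1-O6 at 1.26 Å and H1-O6 at 0.97 Å at the product end of the path. As for the motion across the saddle point, H1-O6 makes up 50% of the stretching of the three forming and breaking bonds in the imaginary mode, H1-C1 makes up 49% of the stretching of the three forming and breaking bonds in the imaginary mode, and C7-O3 makes up 1% of the stretching of the three forming and breaking bonds in the imaginary mode.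

A length is one measure and the electrons give another. Bond orders are Wiberg bond orders in the IAO basis and charges are IAO charges, at B3LYP-D3(BJ)/def2-SVP. How far have the bonds come at the saddle point? The three bonds that form or break carry an H1-O6 bond order of 0.40 at the transition state, an H1-C1 bond order of 0.43 and a C7-O3 bond order of 0.41. The remaining bonds of the ring carry a C1-C7 bond order of 1.22, an O3-C4 bond order of 1.45 and a C4-O6 bond order of 1.41. H1-O6 has covered 48% of the way to its product bond order; H1-C1 has covered 54% of the way to its product bond order; C7-O3 has covered 54% of the way to its product bond order. On average the three forming and breaking bonds stand at 52% of their change in bond order, and the structure has a synchronicity of 0.96 at the transition state. On the place of the saddle point along the path: the blind forecast that the transition state would be central holds: this is a central transition state.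

What remains is the energy. What follows is free energy (low modes after Grimme, 1 atm) at ωB97X-D/def2-TZVP on geometries from B3LYP-D3(BJ)/def2-SVP in the gas phase wherever nothing else is named, with each barrier counted from the reactant at its lowest located minimum. The balance of the whole step comes to a -4.1 kcal/mol reaction energy in free energy (low modes after Grimme, 1 atm) between the separate, relaxed molecules of the two sides at ωB97X-D/def2-TZVP//B3LYP-D3(BJ)/def2-SVP in the gas phase. The climb to the saddle point is a barrier in free energy (low modes after Grimme, 1 atm) above the reactant at its lowest located minimum at ωB97X-D/def2-TZVP//B3LYP-D3(BJ)/def2-SVP in the gas phase that comes to 34.5 kcal/mol. The blind forecast of 34.0 kcal/mol for the barrier in free energy (low modes after Grimme, 1 atm) above the reactant at its lowest located minimum at ωB97X-D/def2-TZVP//B3LYP-D3(BJ)/def2-SVP in the gas phase lies 0.5 kcal/mol under the calculated value and counts as a hit.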